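`[F:9][C:3][F:2].COc1ccccc1C(C)(C)[C:5]#[CH:8]>>COc1ccccc1C(C)(C)[C:5]1=[CH:8][C:3]1([F:9])[F:2]`

`[F:9][C:3][F:2].CC(C)(c1c(F)c(F)c(F)c(F)c1F)[C:5]#[CH:8]>>CC(C)(c1c(F)c(F)c(F)c(F)c1F)[C:5]1=[CH:8][C:3]1([F:9])[F:2]`

One class holds both reactions shown: taken from left to right as drawn, either one is an addition of a singlet carbene to an alkyne (a cyclopropene forms).

Same in both reactions: the left-hand side has two separate molecules, and the right-hand side has one. On the left stand the carbene, whose C3 carries F2 and F9, and a terminal alkyne, with the hydrogen on C8. C5 is bonded to a quaternary carbon, which also has two methyl groups and an aromatic ring. On the right stands a cyclopropene, a molecule with a three-membered ring. The ring atoms are C3, C5 and C8. Two bonds are new on the right-hand side: C3-C8 and C3-C5. No bond is gone, and both sides have the same atoms. C8-C5 is drawn as a triple bond on the left and as a double bond on the right. All of this is common to both reactions.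

The one change is the aromatic ring on the quaternary carbon. In the 2-methoxyphenyl member it has a methoxy group on the ring position next to the attachment point. In the pentafluorophenyl member, fluorine stands on all five free ring positions. On both sides of each reaction, that quaternary carbon lies between the ring and C5. The changed group is therefore further off: it is neither on an atom whose bonds change nor next to one.

Both reaction energies are defined alike: the difference between the separate, relaxed molecules of the two sides, with the left-hand side subtracted; which member has the lower, that is the more negative, reaction energy is said only for differences above 1.0 kcal/mol; structures are not part of the comparison: reactants and products are those of B3LYP-D3(BJ)/def2-SVP, and so are the harmonic frequencies; the four reaction energies are computed at B3LYP-D3(BJ)/def2-SVP for the gas phase; a molecule's zero-point-corrected energy takes in, beside the electronic energy, the energy that its harmonic vibrations keep at absolute zero.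

In electronic energy the 2-methoxyphenyl member shows a reaction energy of -60.1 kcal/mol, the pentafluorophenyl member one of -58.7 kcal/mol: the 2-methoxyphenyl member is lower in reaction energy by 1.4 kcal/mol.

For the reaction energy in the zero-point-corrected energy the calculation returns -56.2 kcal/mol for the 2-methoxyphenyl member and -54.9 kcal/mol for the pentafluorophenyl member, so that the 2-methoxyphenyl member lies 1.3 kcal/mol lower.

Subtracting the 2-methoxyphenyl member's reaction energy from the pentafluorophenyl member's gives the energy of a formal exchange: the pentafluorophenyl member's reaction forwards, the 2-methoxyphenyl member's backwards.

The step from electronic energy to the zero-point-corrected energy changes the reaction energy of the 2-methoxyphenyl member by +3.9 kcal/mol and that of the pentafluorophenyl member by +3.8 kcal/mol; the difference was +1.4 kcal/mol and becomes +1.3 kcal/mol: a change of 0.1 kcal/mol.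

In this class, where 177 pairs of 135 reactions are counted, 0.1 kcal/mol is the median size of a difference's change, 3.7 kcal/mol that of a reaction energy's shift; in eight pairs out of ten the change is 0.2 kcal/mol or less; a lower member is named in electronic energy in 79 pairs; in the zero-point-corrected energy that member stays lower in 76, gives way in none, and the call is too close in 3; this pair was itself counted.

Given a further pair from this class, the difference in the zero-point-corrected energy can be put equal to the one in electronic energy, a rule that is off by 0.2 kcal/mol or less eight times out of ten; in 76 of the 79 ranked pairs the lower member stays the same; single reaction energies are shifted at least twice as much, 3.7 kcal/mol against 0.1 kcal/mol in the median; the counts compare one setting with the other and give no verdict on the harmonic treatment.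

Carried over unchanged, this pair's difference would be off by 0.1 kcal/mol, within the 0.2 kcal/mol allowed; and the 2-methoxyphenyl member keeps the lower reaction energy from electronic energy to the zero-point-corrected energy.

How often such an estimate holds was counted on some computed cases of the class; for further cases it may hold less often.

B3LYP-D3(BJ)/def2-SVP puts the electronic reaction energies too low: on the same geometries ωB97M-V/def2-TZVP gives -52.7 kcal/mol for the 2-methoxyphenyl member and -51.5 kcal/mol for the pentafluorophenyl member.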